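As a synthetic chemist I start with the drawings and see what sits where. The ring partner, `C[c:9]1[n:10][cH:4][cH:11][n:2][n:7]1`, is a six-membered ring of three nitrogens and three carbons, with one methyl group on the ring. That methyl group stands on C9, which has N10 and N7 as its ring neighbours. Across the ring from C9 lies C11, which carries a hydrogen and has C4 and N2 as its neighbours. The other partner, `C[C:5](C(F)(F)F)=[CH2:1]`, is an alkene with two different ends. C1 is a methylene end with two hydrogens, and C5 carries a methyl group and a trifluoromethyl group.

Now the product, `C[C@@:9]12[N:10]=[CH:4][C@@H:11]([N:2]=[N:7]1)[C@:5](C)(C(F)(F)F)[CH2:1]2`. Here C9 is bonded to C1 and C11 is bonded to C5, so two bonds form, C9-C1 and C11-C5. The methyl-bearing ring carbon meets the methylene end, and the hydrogen-bearing ring carbon meets the alkene carbon with the two groups. The two alkene carbons end up as a bridge between C9 and C11. As drawn, nothing breaks outright, but the bonding inside the ring is rearranged. N7-N2 rises to a double bond, and N10-C4 rises to a double bond. C9-N7, C9-N10, N2-C11 and C4-C11 each drop to a single bond, and C1-C5 drops to a single bond.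

That leaves three things open. Where on the path does the transition state lie? Do the two new bonds form together or one after the other? And how high is the climb?

The level is B3LYP-D3(BJ)/def2-SVP in the gas phase and the energies are given in electronic energy, unless something else is named; a barrier is counted from the complex of the two partners. Charges are IAO charges and bond orders are Wiberg bond orders in the IAO basis.

Now the path, starting from the reactant end. The atoms to watch are the ring carbons C9 and C11 and the alkene carbons C1 and C5, and what matters is the gap between each pair. In the calculation, 4% into the stretch of the path in which the bonds change, the electronic energy at B3LYP-D3(BJ)/def2-SVP in the gas phase stands at 11.5 kcal/mol above the complex of the two partners; C9-C1 is 2.55 Å long (bond order 0.06), C11-C5 is 2.67 Å long (0.05). The same two gaps are worth reading again further on, this time with an eye on the bond orders beside them. Next on the computed path, 50% into that stretch the energy stands at 24.5 kcal/mol; C9-C1 is 2.14 Å long (bond order 0.36), C11-C5 is 2.21 Å long (0.33).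

Where, then, is the top of the climb? The transition state lies at 54% of the stretch of the path in which the bonds change, and judged by how far the bond changes have come, the transition state is central.

How do the two new bonds stand to each other at that point? At the transition state, C9-C1 and C11-C5 are about equally far along. Each of the two can also be followed on its own along the stretch. C9-C1 reaches half of its change at 58% of the stretch of the path in which the bonds change, and C11-C5 reaches half of its change at 60% of that stretch. What about the course of the bond changes as a whole? Along the path the bonds change in one stage.

One number remains, the height of the climb. The calculation finds a barrier in electronic energy above the complex of the two partners at B3LYP-D3(BJ)/def2-SVP in the gas phase that comes to 24.8 kcal/mol. Beside it stands a barrier in electronic energy above the complex of the two partners at ωB97M-V/def2-TZVP//B3LYP-D3(BJ)/def2-SVP in the gas phase that comes to 26.2 kcal/mol.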